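`Fc1ccc(-c2ccc[n:9][c:1]2[N:3]=[N+:4]=[N-:6])cc1`

Student: Which bonds change in this step, and what separates its barrier in two kinds of calculation?

Tutor: Take it from the groups at the reacting atoms: C1 carries the azide group and stands next to the ring nitrogen N9 in this drawing, `Fc1ccc(-c2ccc[n:9][c:1]2[N:3]=[N+:4]=[N-:6])cc1>>Fc1ccc(-c2ccc[n:9]3[n:6][n:4][n:3][c:1]23)cc1`. The step drawn here, read from left to right, is an azide-tetrazole ring closure. The reactant is built on a pyridine ring. N9 is the one nitrogen of that ring and bears no substituent. C1, the ring carbon beside N9, holds the azide through N3. The azide chain runs N3, N4, N6, drawn with two double bonds, a formal plus charge on the central N4 and a formal minus charge on the terminal N6. On the other side of C1 stands the ring carbon that carries a para-fluorophenyl group; that aryl ring has no labelled atom. The three remaining carbons of the pyridine ring hold hydrogen.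

One bond forms and none breaks. The new bond is N9-N6, between the ring nitrogen and the terminal nitrogen of the azide. N9 and N6 stand at the two ends of the chain N9, C1, N3, N4, N6, so a ring closes. The product has a new five-membered ring of four nitrogens and one carbon, and this ring shares C1 and N9 with the six-membered ring. N9 now bears three ring bonds, N6 stands between N4 and N9, and the product as drawn carries no formal charge. C1-N3 gains double-bond character, and N4-N6, drawn double in the azide, is now a bond of the new ring.

Counted from the reactant at its lowest located minimum: electronic energies, gas phase, geometries from B3LYP-D3(BJ)/def2-SVP throughout. From B3LYP/def2-SVP to B3LYP-D3(BJ)/def2-SVP this step's barrier goes from 19.9 kcal/mol to 19.4 kcal/mol: by -0.5 kcal/mol. That move has a median of -0.6 kcal/mol in its class (355 steps computed alike) and runs from -1.0 kcal/mol to -0.5 kcal/mol in eight of ten: this step lies at the upper edge of that span. A next step of this class computed alike: its barrier at B3LYP/def2-SVP plus the class's median, give or take 0.4 kcal/mol, is what to expect at B3LYP-D3(BJ)/def2-SVP: it held in eight of ten or more of these steps. On this step itself 19.9 kcal/mol with the median added gives 19.3 kcal/mol, 0.1 kcal/mol from the 19.4 kcal/mol at B3LYP-D3(BJ)/def2-SVP: within that allowance.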